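Two bonds are at issue in `C=[C-:9][N@@H+:7](N)[CH:6]=C>>C=[C:9]([CH:6]=C)[NH:7]N`: C9-C6 has to be made and N7-C6 has to be broken. The bonds that change in this step: a carbon-carbon bond forms and a carbon-nitrogen bond breaks; the members of its class, steps that start from one molecule, drawn from a public data set and recomputed here, share this pattern. For the class it counts which bonds change and which of them share an atom, nothing else in the molecule; no member has more than 10 non-hydrogen atoms. The reactant is one open-chain molecule with a formal positive charge on N7 and a formal negative charge on C9, and these two atoms are directly bonded. N7 is drawn as a stereocentre with four different substituents: C9, C6, a hydrogen atom and an amino group. C9 has no hydrogen atom; it carries a terminal methylene group through a double bond, and its other bond goes to N7. C6 bears one hydrogen atom and a double bond to a second terminal methylene group, and its single bond runs to N7. In the step, C6 exchanges N7 for C9 as its single-bonded partner. At the saddle point, C9, N7 and C6 form a ring of three atoms. The product is a neutral open-chain diene with a hydrazine unit on C9: the new C9-C6 bond links the two carbon-carbon double bonds, C9 now bears its methylene group, C6 and N7, and N7 has three bonds, to C9, a hydrogen atom and the amino nitrogen. B3LYP-D3(BJ)/def2-SVP, gas phase, for energies, geometries and harmonic frequencies alike; in this class one molecule passes through the saddle point, and both barriers count from the minimum at the reactant end of the path. The energy that vibrations keep at absolute zero, the zero-point energy, differs between starting point and saddle point: that difference is added to the electronic barrier. For this step the calculation gives 14.4 kcal/mol in electronic energy and 13.6 kcal/mol with zero-point energy: its correction is -0.8 kcal/mol. 135 of this class's steps give a median correction of -1.7 kcal/mol; their middle four fifths span -2.8 kcal/mol to -1.0 kcal/mol; the step told here lies over that range. For a further step of the class: its electronic barrier less 1.7 kcal/mol, margin 1.1 kcal/mol: enough in at least four of five counted steps. 14.4 kcal/mol less 1.7 kcal/mol leaves 12.7 kcal/mol; computed: 13.6 kcal/mol; the gap, 0.9 kcal/mol, lies inside the margin; the margin is the longer of that range's two sides from the median, so a step beyond the end nearer the median can still lie inside it.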